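The groups on and next to the reacting atoms can be read off the reaction as drawn: `O=[C:6]=[CH:8]C(F)(F)F.CC(C(C)C)=[C:9]=[O:2]>>C/C(C(C)C)=[C:9]1\[C@H:8](C(F)(F)F)[C:6](=O)[O:2]1`. As drawn, from left to right, this step is a [2+2] cycloaddition of two ketenes to a 4-alkylidene beta-lactone (the diketene type). One ketene, `O=[C:6]=[CH:8]C(F)(F)F`, is monosubstituted. Its terminal carbon C8 bears one hydrogen and a trifluoromethyl group and is doubly bonded to the central carbon C6, which also carries a carbonyl oxygen. The other ketene, `CC(=[C:9]=[O:2])C(C)C`, is disubstituted. Its central carbon C9 holds the oxygen O2 by a double bond and is also doubly bonded to an unlabelled carbon that bears a methyl group and an isopropyl group. Neither of these two groups stands on a reacting atom; both sit one atom away from C9. The four reacting atoms are C6 and C8 of the one molecule and C9 and O2 of the other. Two bonds form, both between the two molecules. C8-C9 is a new carbon-carbon bond, joining the substituted end of the monosubstituted ketene to the central carbon of its partner. C6-O2 is a new carbon-oxygen bond, joining the central carbon of the monosubstituted ketene to the oxygen of its partner. C8-C6 drops to a single bond, and C9-O2 drops to a single bond. The product holds a new four-membered ring of C6, C8, C9 and O2, with O2 as the ring oxygen. In it C6 bears the carbonyl oxygen, C8 is a stereocentre with its hydrogen and trifluoromethyl group, and C9 bears the exocyclic double bond. On geometries from B3LYP-D3(BJ)/def2-SVP throughout: electronic energies in the gas phase, with barriers from the separated molecules. From M06-2X/def2-TZVP to ωB97M-V/def2-TZVP this step's barrier goes from 29.2 kcal/mol to 27.2 kcal/mol: by -2.0 kcal/mol. The class's own record, 266 steps computed alike: a median move of -0.9 kcal/mol, eight of ten from -1.8 kcal/mol to -0.3 kcal/mol: this step lies under the lower end of that span. Add the class's median to a barrier at M06-2X/def2-TZVP: in eight of ten or more of these steps the sum lay within 0.9 kcal/mol of the barrier at ωB97M-V/def2-TZVP; on a next step of the class allow for as much. This step's own sum, 28.3 kcal/mol, misses its barrier at ωB97M-V/def2-TZVP by 1.1 kcal/mol: more than the allowance.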